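Reading the drawings first. The azide `C=C[N:1]=[N+:5]=[N-:3]` has a vinyl group on N1, N5 in the middle, and N3 bare at the terminus. The alkene `C[C:2](C)=[CH:6]C(=O)N(C)C` has a dimethylcarbamoyl group and one hydrogen on C6, while C2, its double-bond partner, carries two methyl groups and no hydrogen. Each end of the azide can meet either end of the alkene, so there are two ways to line the molecules up. The labels stay put across both, worth remembering: N1 always has the vinyl group, C6 always has the carbamoyl group.

Way one sets the carbamoyl-bearing carbon at the substituted nitrogen: `C=C[N:1]=[N+:5]=[N-:3].CN(C)C(=O)[CH:6]=[C:2](C)C>>C=C[N:1]1[N:5]=[N:3][C:2](C)(C)[C@H:6]1C(=O)N(C)C`. Here N1-C6 forms and N3-C2 forms. Way two sets the carbamoyl-bearing carbon at the terminal nitrogen: `C=C[N:1]=[N+:5]=[N-:3].CN(C)C(=O)[CH:6]=[C:2](C)C>>C=C[N:1]1[N:5]=[N:3][C@@H:6](C(=O)N(C)C)[C:2]1(C)C`. Here N1-C2 forms and N3-C6 forms. Both ways close a five-membered ring of N1, N5, N3, C2 and C6, with the vinyl group on N1. In both drawings C2-C6 drops to a single bond and N1-N5 drops to a single bond. The fork is purely about placement: way one puts the two methyl groups on the ring carbon next to N3, and way two puts them on the ring carbon next to N1.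

The forecaster reasoned that the carbamoyl group would draw density away from C6 and leave C2 as the site a nucleophile would prefer. It mistook N3 for the more nucleophilic terminus and N1 for the end that accepts density, when in an azide the substituted nitrogen, N1, is the nucleophilic end and N3 the electrophilic one. From that premise, the forecaster expected that N3 would pair with C2 and N1 with C6 on electronic grounds. It argued that way two would force the vinyl-bearing N1 onto the carbon with the two methyl groups. It judged that both arguments would point the same way. The forecaster expected that way one would have the lower barrier, and it guessed a figure for the gap to way two.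

Energies are given in electronic energy at ωB97M-V/def2-TZVP//B3LYP-D3(BJ)/def2-SVP in the gas phase and a barrier is counted from the separated molecules, unless something else is named. The blind forecast that the dimethylcarbamoyl-bearing carbon at substituted nitrogen path would have the lower barrier does not hold: the barrier in electronic energy above the separated molecules at ωB97M-V/def2-TZVP//B3LYP-D3(BJ)/def2-SVP in the gas phase on the dimethylcarbamoyl-bearing carbon at substituted nitrogen path, 21.5 kcal/mol, is higher than that on the dimethylcarbamoyl-bearing carbon at terminal nitrogen path, 19.0 kcal/mol. As for the size of the separation, the blind forecast of 3.5 kcal/mol for the gap by which the dimethylcarbamoyl-bearing carbon at substituted nitrogen path would lie below the other, both barriers taken in electronic energy above the separated molecules at ωB97M-V/def2-TZVP//B3LYP-D3(BJ)/def2-SVP in the gas phase, came out 6.0 kcal/mol too large.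

Straight from the calculation, the barrier in electronic energy above the separated molecules at ωB97M-V/def2-TZVP//B3LYP-D3(BJ)/def2-SVP in the gas phase of the dimethylcarbamoyl-bearing carbon at substituted nitrogen path lies 2.5 kcal/mol above that of the dimethylcarbamoyl-bearing carbon at terminal nitrogen path. For the pair as a whole, the dimethylcarbamoyl-bearing carbon at terminal nitrogen path is favoured over the dimethylcarbamoyl-bearing carbon at substituted nitrogen path, of the paths computed.

Now the saddle points themselves. Both have the reacting atoms in a ring of five atoms, and both are s-cis, with the carbonyl oxygen on the same side of its bond to C6 as the double bond C2-C6. Bond orders are Wiberg bond orders in the IAO basis and charges are IAO charges, at B3LYP-D3(BJ)/def2-SVP. On position along the path, the transition state is early in both paths. On the shared measures, the two paths are about the same in the mean share of their change in bond order that the two forming bonds have made, the charge on N1 and the charge on N3, all at the transition state.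

What differs, then? One question is how evenly the two new bonds are being made. The synchronicity at the transition state of the dimethylcarbamoyl-bearing carbon at substituted nitrogen path, 0.86, is smaller than that at the transition state of the dimethylcarbamoyl-bearing carbon at terminal nitrogen path, 0.97. The other place to look is the pair of alkene carbons, which swap partners across the fork. The two carbons carry 0.07 e on C2 at the transition state of the dimethylcarbamoyl-bearing carbon at substituted nitrogen path and -0.16 e on C6. Across the fork, they carry 0.12 e on C2 at the transition state of the dimethylcarbamoyl-bearing carbon at terminal nitrogen path and -0.22 e on C6.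

Past the saddle points lie the two ring products. The reaction energy in electronic energy between the separate, relaxed molecules of the two sides at ωB97M-V/def2-TZVP//B3LYP-D3(BJ)/def2-SVP in the gas phase on the dimethylcarbamoyl-bearing carbon at substituted nitrogen path, -33.9 kcal/mol, is lower than that on the dimethylcarbamoyl-bearing carbon at terminal nitrogen path, -28.7 kcal/mol. Back at the barriers, the barrier in electronic energy above the separated molecules at B3LYP-D3(BJ)/def2-SVP in the gas phase on the dimethylcarbamoyl-bearing carbon at substituted nitrogen path, 14.8 kcal/mol, is higher than that on the dimethylcarbamoyl-bearing carbon at terminal nitrogen path, 12.3 kcal/mol.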